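How does this fluorophenyl nitrile oxide add to the vinyl group of the substrate, what is the barrier, and how long are the two new bonds at the saddle point?

Begin with the drawn structures: `C1(=C/c2ccc(cc2)F)/C[C@]23[C@@H](C1=O)[C@@]([C@@H](CC3)C)([C@H](O)C[C@@]([C@H]([C@@H]2C)O)(C)[CH:2]=[CH2:5])C.c1(F)ccc(cc1)[C:1]#[N+:4][O-:3]>>c1cc(ccc1F)[C:1]1=[N:4][O:3][C@H:2]([C@]2([C@H]([C@@H]([C@]34CC[C@H]([C@]([C@@H]4C(/C(C3)=C/c3ccc(F)cc3)=O)([C@@H](C2)O)C)C)C)O)C)[CH2:5]1`

In the substrate, C5 is the terminal methylene carbon of the vinyl group. C2 is the inner carbon of that group, and it is joined to a ring carbon that bears a methyl group. In the nitrile oxide, C1 carries the fluorophenyl ring and is bonded to N4, and N4 is bonded to O3. Comparing the two sides, two bonds form: C5-C1 and C2-O3. C5-C2 turns into a single bond, and in the product C1-N4 is drawn as a double bond. A new ring closes on the vinyl group, and the rest of the substrate is drawn unchanged.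

The drawing shows a cycloaddition of a nitrile oxide to a terminal alkene.

The forecaster was shown the structures, the bonds that change, the method and the questions, but no number. The forecaster reasoned that C2 sat beside a quaternary ring carbon and that this should slow the approach of O3. The forecaster argued that C5 was open and that C1 was the softer end of the nitrile oxide with the larger orbital coefficient. It expected C5-C1 to be clearly shorter than C2-O3 at the saddle point, with some extra stretch from the surroundings of C2.

The forecaster judged that the alkene would get little electronic help from its single alkyl substituent. The forecaster thought that the nitrile oxide must bend at its carbon and nitrogen and that this would cost energy. It pictured the two partners bound at the arylidene ketone or the hydroxyl groups of the large substrate. It reasoned that some of this binding would be lost at the vinyl group and that the barrier should rise for that reason. The forecaster concluded that the surroundings of the vinyl group would add slightly more.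

Now the calculation. Behind both energies and geometries stands OrbMol v2, a neural network potential. The potential stands in for ωB97M-V with def2-TZVPD. A small network trained on like steps at the potential's target DFT level corrected both geometries and energies. For the energies, gas-phase electronic energy is meant, counted from the partners' complex. This step has an activation barrier of 18.6 kcal/mol. The blind guess of 17.0 kcal/mol for the barrier ended up 1.6 kcal/mol too low. The overall step carries an energy of reaction of -43.9 kcal/mol between the minima at either end. A single conformer and arrangement of the partners was followed, and a lower one may exist.

Next, the bonds themselves. GFN2-xTB gave charges and Wiberg bond orders. The new bonds appear as C5-C1 with a bond order of 0.26 at the transition state and C2-O3 with a bond order of 0.17. Beside them the calculation finds C5-C2 with a bond order of 1.69, C1-N4 with a bond order of 2.08 and N4-O3 with a bond order of 1.35. On charge, the substrate has given up electron density at the transition state, and the fluorophenyl nitrile oxide has taken up electron density at the transition state.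

Now the lengths, beginning with the carbon-carbon bond. The calculation finds C5-C1 at 1.50 Å at the product end. Set beside it stands C5-C1 measuring 2.17 Å at the saddle. The forecast of 2.21 Å for C5-C1 proved 0.04 Å too long. The carbon-oxygen bond gives C2-O3 at 1.46 Å at the path's product end. Next to that comes C2-O3 measuring 2.34 Å in the transition state. The guess of 2.48 Å for C2-O3 ended up 0.14 Å too long. The drawing leaves out a hydrogen bond from a hydroxyl hydrogen to O3, present at all three points.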